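The forecaster saw the structures, the bonds that change, the level and the medium. It saw no number of the calculation. I begin with the same drawing: `Fc1cccc([C:9](=[O:4])/[CH:5]=[CH:8]\[O:1][SiH3:7])c1>>Fc1cccc(/[C:9]([O:4][SiH3:7])=[CH:5]/[CH:8]=[O:1])c1`

As drawn, from left to right, this step is a 1,5-shift of a silyl group between the two oxygens of a silyl enol ether of a 1,3-dicarbonyl compound.

I read the left side. C9 carries the ring with the fluorine and a double bond to O4. C9 is joined to C5, C5 is double-bonded to C8, and C8 holds O1. Si7 sits on O1 and bears three hydrogens. On the right side Si7 sits on O4. So O4-Si7 forms and O1-Si7 breaks. The drawn double bonds shift along the chain. C9-C5 rises to a double bond. C8-O1 rises to a double bond. O4-C9 drops to a single bond. C5-C8 drops to a single bond.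

I have three questions now. How high is the barrier? How long are the two silicon-oxygen bonds at the saddle point? Where does the saddle point sit along the path? I take the forecaster's answers in turn.

The forecaster pictured silicon bridging the two oxygens at the saddle point. It reasoned that silicon would accept a fifth ligand easily. It assumed that no charge separation would be needed. The forecaster argued that a silyl group with only hydrogens would offer no hindrance. The forecaster judged that the bridged geometry would be cheap. From these points it concluded with a figure for the barrier.

On the lengths, the forecaster expected both silicon-oxygen bonds to be stretched past a normal single bond and still strongly bonding. It expected O1-Si7 to be marginally longer than O4-Si7.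

On the position, the forecaster reasoned that the reactant would keep the aryl ketone conjugation. The product would place the aryl ring on an enol ether carbon. It expected the two ends to be close in energy, with the reactant slightly favoured. The forecaster concluded that the saddle point should sit near the middle of the path.

That closes the forecast. I turn to the calculation.

Energies are given in electronic energy at ωB97M-V/def2-TZVP//B3LYP-D3(BJ)/def2-SVP in the gas phase and a barrier is counted from the minimum at the reactant end of the path, unless something else is named.

I fix the two ends of the step. The computed step has a reaction energy that comes to 1.4 kcal/mol between the minima at the two ends of the path, in electronic energy at ωB97M-V/def2-TZVP//B3LYP-D3(BJ)/def2-SVP in the gas phase.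

How high is the climb? The calculation gives a barrier of 5.9 kcal/mol above the minimum at the reactant end of the path, in electronic energy at ωB97M-V/def2-TZVP//B3LYP-D3(BJ)/def2-SVP in the gas phase. The blind forecast of 18.0 kcal/mol for the barrier in electronic energy above the minimum at the reactant end of the path at ωB97M-V/def2-TZVP//B3LYP-D3(BJ)/def2-SVP in the gas phase was 12.1 kcal/mol too high. The path runs in one stage.

Now the bond that must break. The computed reactant has O1-Si7 measuring 1.72 Å at the reactant end of the path. The optimised saddle structure has O1-Si7 measuring 1.90 Å at the transition state. The forecast of 1.95 Å for O1-Si7 was 0.05 Å too long, which counts as a hit.

Now the bond that must form. That same structure has O4-Si7 measuring 1.90 Å. The forecast of 1.92 Å for O4-Si7 was 0.02 Å too long, which counts as a hit. Then comes O4-Si7 measuring 1.72 Å at the product end of the path.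

I want electrons next, and the lengths alone leave that open. By bond order is meant the Wiberg bond order in the IAO basis, by charge the IAO charge, at B3LYP-D3(BJ)/def2-SVP.

The two silicon-oxygen contacts compute to a bond order of 0.47 for O4-Si7 at the transition state and a bond order of 0.47 for O1-Si7. The chain carries a bond order of 1.32 for C9-C5 and a bond order of 1.40 for C5-C8. The two carbon-oxygen bonds carry a bond order of 1.38 for O4-C9 and a bond order of 1.42 for C8-O1.

Now three atoms, one at a time. I read a charge of -0.51 e on O1 at the reactant end of the path, then a charge of -0.45 e on O1 at the transition state. The second oxygen has a charge of -0.45 e on O4 at the reactant end of the path, then a charge of -0.47 e on O4 at the transition state. Silicon has a charge of 0.87 e on Si7 at the reactant end of the path, then a charge of 0.85 e on Si7 at the transition state.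

How far has each silicon-oxygen bond come? O4-Si7 has covered 61% of the way to its product bond order, and O1-Si7 has covered 40% of the way to its product bond order. On average the two forming and breaking bonds stand at 50% of their change in bond order.

Where does that put the saddle point on the path? The blind forecast that the transition state would be central holds: the saddle point is central.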